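How high is the barrier of this step, and how far does that figure depend on the kind of calculation?

Start with the groups at the reacting atoms, as the drawing shows them: `CC[C:4](=[O:6])/[C:2](C)=[C:3](/C)[O:5][C:9](C)=O>>CC/[C:4]([O:6][C:9](C)=O)=[C:2](\C)[C:3](C)=[O:5]`. As drawn, from left to right, this step is a 1,5-shift of an acyl group between the two oxygens of an enol ester of a 1,3-dicarbonyl compound.

In the reactant, O5 carries an acetyl group. C9 is the carbonyl carbon of that group: it bears a methyl group and a doubly bonded oxygen, and this carbon-oxygen double bond stands unchanged on both sides of the reaction. O5 is also bonded to C3, which bears a methyl group and is joined by a double bond to C2. C2 bears a methyl group of its own and is bonded to C4. C4 is a ketone carbon, with an ethyl group and a double bond to O6. Across the C2-C3 double bond, O5 and C4 stand on the same side as drawn. The atoms O5, C3, C2, C4 and O6 thus make an open chain with an oxygen at each end, and the acetyl group sits on the O5 end.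

Now read the changes. The O5-C9 bond breaks and the O6-C9 bond forms, which hands the acetyl group to the other oxygen. In the same step, C3-O5 rises to a double bond, C2-C3 drops to a single bond, C4-C2 rises to a double bond, and O6-C4 drops to a single bond.

The product is new in three places: C3 is now a ketone carbon bearing its methyl group, C4 bears the ethyl group and the acetylated O6, and O6 and C3 stand on the same side of the new C4-C2 double bond.

Electronic energies in the gas phase, barriers from the reactant at its lowest located minimum; both levels on geometries from B3LYP-D3(BJ)/def2-SVP. The barrier of this step: 12.8 kcal/mol at B3LYP/def2-SVP; 12.7 kcal/mol at B3LYP-D3(BJ)/def2-SVP; the move, -0.1 kcal/mol. Among the 160 steps of its class computed alike the median move is -0.1 kcal/mol; between -1.7 kcal/mol and +0.3 kcal/mol lie eight of ten: this step lies inside that span. Between B3LYP/def2-SVP and B3LYP-D3(BJ)/def2-SVP the class's median move is small, -0.1 kcal/mol: on a next step of this class computed alike it is the allowance that counts: 1.6 kcal/mol around the barrier at B3LYP/def2-SVP with the median added, as in eight of ten or more of these steps. Tried on this step: 12.7 kcal/mol expected, 12.7 kcal/mol found at B3LYP-D3(BJ)/def2-SVP: off by 0.0 kcal/mol, inside the allowance.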